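In `COC(OC)[CH2:9][C:1](C)(C)[Se@@:7](C)=[O:3]>>COC(OC)[CH:9]=[C:1](C)C.C[Se:7][OH:3]`, H9-O3 forms, H9-C9 breaks and C1-Se7 breaks. The step drawn here, read from left to right, is a selenoxide syn elimination. The reactant `COC([CH2:9][C:1](C)(C)[Se@@:7](C)=[O:3])OC` is a selenoxide: Se7 carries a methyl group, is drawn with a double bond to O3, is joined to C1, and stands as a stereocentre. C1 is a quaternary carbon, with two methyl groups, Se7 and C9 around it. C9 is a methylene carbon between C1 and a carbon that bears two methoxy groups and one hydrogen, and H9 is one of the two hydrogens on C9. One molecule holds both ends of the new bond: H9 stands on C9, O3 stands on Se7, and C9 and Se7 are both joined to C1. Two molecules come out of this one. In the alkene `COC([CH:9]=[C:1](C)C)OC`, C9-C1 rises to a double bond, and C9 now bears one hydrogen. In `C[Se:7][OH:3]`, Se7 bears a methyl group and a single bond to O3, and O3 now bears the former H9. Barriers from the reactant at its lowest located minimum, in electronic energy, in the gas phase, on geometries optimised at B3LYP-D3(BJ)/def2-SVP. This step's barrier is 18.6 kcal/mol at B3LYP-D3(BJ)/def2-SVP and 25.1 kcal/mol at ωB97M-V/def2-TZVP: it moves by +6.5 kcal/mol. Computed alike, 151 steps of its class show a median move of +7.8 kcal/mol; eight of ten of those steps lie between +6.2 kcal/mol and +9.4 kcal/mol: this step lies inside that span. For a next step computed alike, put the ωB97M-V/def2-TZVP barrier at the B3LYP-D3(BJ)/def2-SVP barrier plus the class's median, allowance 1.6 kcal/mol: in eight of ten cases or more a counted step stayed within the allowance. With nothing added this step's barriers at B3LYP-D3(BJ)/def2-SVP and at ωB97M-V/def2-TZVP lie 6.5 kcal/mol apart; the sum comes to 26.4 kcal/mol with the median, 1.3 kcal/mol away: within the allowance. This step is itself among the 151 steps counted.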